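Which groups sit at the reacting atoms? The reaction as drawn is `C1C[N+:6]([O-:9])=[CH:5]C1.C/[CH:4]=[CH:1]/[N+](=O)[O-]>>C[C@H:4]1[C@H:5]2CCC[N:6]2[O:9][C@@H:1]1[N+](=O)[O-]`. As drawn, from left to right, this step is a 1,3-dipolar cycloaddition of a nitrone to an alkene.

What does each molecule bring? The nitrone `[O-:9][N+:6]1=[CH:5]CCC1` is a five-membered ring of N6, C5 and three methylene carbons. N6 bears a formal positive charge and O9, bonded to N6 alone, a formal negative charge. A double bond joins N6 to C5, and C5 carries one hydrogen and a ring methylene. The alkene `C/[CH:4]=[CH:1]/[N+](=O)[O-]` is an open chain: C4 carries a methyl group and one hydrogen, C1 a nitro group and one hydrogen, and the methyl and nitro groups stand trans across the double bond.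

Which bonds change? C5-C4 forms, and O9-C1 forms. C5-N6 drops to a single bond, and C4-C1 drops to a single bond.

What does the product look like? In `C[C@H:4]1[C@H:5]2CCC[N:6]2[O:9][C@@H:1]1[N+](=O)[O-]`, C1, C4 and C5 are stereocentres, and C5 and N6 belong to both of its two five-membered rings.

What shape has the saddle point? The reacting atoms form a ring of five atoms there, and the transition state is exo, with the nitro group as the reference group.

A barrier is counted from the separated molecules; the barriers told here are electronic energies, all at B3LYP-D3(BJ)/def2-SVP; a solvent model enters by single points alone, on the geometries optimised in the gas phase. For this step the calculation gives a barrier of 4.3 kcal/mol in the gas phase and of 5.4 kcal/mol in a conductor-like polarizable continuum model of toluene; that makes a shift of +1.1 kcal/mol. In the class as counted, 489 steps, the shift of the barrier has +1.6 kcal/mol as its median and +0.9 kcal/mol to +2.4 kcal/mol as the span of eight in ten; this step belongs to those counted and lies within that span. For a further step that belongs to this class, to get the barrier in the conductor-like model of toluene, add 1.6 kcal/mol to the one in the gas phase, the margin being 0.8 kcal/mol (so far does the span reach from its median); the margin takes up the spread of the shift: how near a continuum model comes to a real solvent is another matter. For the step at hand, 4.3 kcal/mol plus 1.6 kcal/mol gives 5.9 kcal/mol; in the conductor-like model of toluene the calculation finds 5.4 kcal/mol; the two lie 0.5 kcal/mol apart, inside the margin; the barrier in the gas phase, left as it is, lies 1.1 kcal/mol from the value computed in the conductor-like model of toluene.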